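`O=[C:9]1[CH2:3][CH:6]=[C:5](C(F)(F)F)[CH2:1][O:2]1>>O=[C:9]=[O:2].FC(F)(F)[C:5]([CH:6]=[CH2:3])=[CH2:1]`

`CO[C:5]1=[CH:6][CH2:3][C:9](=O)[O:2][CH2:1]1>>CO[C:5]([CH:6]=[CH2:3])=[CH2:1].O=[C:9]=[O:2]`

The two reactions shown share their class: either one, taken from left to right as drawn, is a retro-hetero-Diels-Alder loss of carbon dioxide from a 3,6-dihydro-2-pyranone to a diene.

In the trifluoromethyl member and the methoxy member alike, the left-hand side is one molecule: a six-membered ring of C9, C3, C6, C5, C1 and O2, with a carbonyl oxygen on C9 and a double bond between C6 and C5. The right-hand side of each holds two molecules: carbon dioxide, made up of C9, O2 and the carbonyl oxygen, and an open-chain diene with the carbon sequence C1, C5, C6, C3. The same bonds change in both reactions. C3-C9 breaks and C1-O2 breaks, so the ring opens. C3-C6 rises to a double bond, C5-C1 rises to a double bond and O2-C9 rises to a double bond, while C6-C5 drops to a single bond. The one changed group stands on C5: a trifluoromethyl group, attached through its carbon, in the trifluoromethyl member, and a methoxy group, attached through its oxygen, in the methoxy member. It sits on C5 on both sides, an atom whose bonds to C1 and C6 both change. C1, which loses its bond to O2, is next to C5, and C3, which loses its bond to C9, lies two bonds from C5.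

What is compared throughout is the reaction energy at B3LYP-D3(BJ)/def2-SVP in the gas phase; neither kind of energy has structures of its own: structures and harmonic frequencies are those of B3LYP-D3(BJ)/def2-SVP; a reaction energy is, for both members, the difference between the separate, relaxed molecules of the two sides, left-hand side subtracted from right-hand side; two reaction energies within 1.0 kcal/mol of each other are too close to call; otherwise the more negative one is named as the lower; in the free energies the temperature is 298.15 K and each molecule is an ideal gas at 1 atm; where one molecule becomes two, vibration is traded for the free motion of a further molecule, and the entropy so gained puts the reaction energy in free energy below the electronic one.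

In electronic energy the reaction energy of the trifluoromethyl member is 2.7 kcal/mol and that of the methoxy member 1.0 kcal/mol; the difference comes to 1.7 kcal/mol, and the lower value belongs to the methoxy member.

For the reaction energy in free energy the calculation returns -11.3 kcal/mol for the trifluoromethyl member and -13.4 kcal/mol for the methoxy member; the methoxy member's reaction energy is the lower of the two, by 2.1 kcal/mol.

On paper, the methoxy member's reaction forwards and the trifluoromethyl member's backwards add up to an exchange, whose energy is the methoxy member's reaction energy less the trifluoromethyl member's.

The trifluoromethyl member's reaction energy shifts by -14.0 kcal/mol between electronic energy and free energy; the methoxy member's shifts by -14.4 kcal/mol; the difference reads -1.7 kcal/mol in electronic energy and -2.1 kcal/mol in free energy and so changes by 0.4 kcal/mol.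

For 300 pairs from 247 reactions of the class, 0.5 kcal/mol is the median size of a difference's change, 14.4 kcal/mol that of a reaction energy's shift; in eight pairs out of ten the change is 1.2 kcal/mol or less; for the 215 pairs that can be ranked in electronic energy, the ranking in free energy is the same in 176, reversed in 1 and too close to call in 38; this pair was itself counted.

For one more pair from the class, the difference in electronic energy is kept as the estimate in free energy, with 1.2 kcal/mol either way covering eight cases out of ten; of the 215 ranked pairs the ranking survives in 176; one reaction energy alone shifts by 14.4 kcal/mol in the median, at least double the 0.5 kcal/mol of a difference; agreement between the two settings is counted; the accuracy of the harmonic treatment is a separate matter.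

For this pair the rule is off by 0.4 kcal/mol, a miss within the 1.2 kcal/mol that covers eight pairs in ten; the methoxy member stays the lower member, in electronic energy and in free energy.

How often such an estimate holds was counted on some computed cases of the class; for further cases it may hold less often.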